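`Brc1ccc(-c2ccc[c:4]([N:3]=[N+:5]=[N-:7])[n:2]2)cc1>>Brc1ccc(-c2ccc[c:4]3[n:3][n:5][n:7][n:2]23)cc1`

`c1cc(-c2ccoc2)[n:2][c:4]([N:3]=[N+:5]=[N-:7])c1>>c1cc(-c2ccoc2)[n:2]2[n:7][n:5][n:3][c:4]2c1`

Read from left to right, both reactions drawn here are of one class: each is an azide-tetrazole ring closure.

What stays the same in the 4-bromophenyl member and the 3-furyl member is the reacting core. Each reactant is a pyridine ring with the ring nitrogen N2, and an azide group stands on the neighbouring ring carbon C4. The azide is a chain of three nitrogens: N3 is bonded to C4, N5 stands in the middle, and N7 is the terminal atom. In both reactions one new bond forms, N2-N7, between the ring nitrogen and the terminal azide nitrogen, and no bond breaks as drawn. C4-N3 gains double-bond character.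

The one group that is changed sits on the other ring carbon bonded to N2. That carbon carries no label of its own, and it stands next to N2, an atom that gains a bond. In the 4-bromophenyl member it bears a benzene ring with bromine para to the point of attachment. In the 3-furyl member it bears a five-membered furan ring, attached through a carbon that is not bonded to the ring oxygen.

Each product has a five-membered ring of N2, N7, N5, N3 and C4, four nitrogens and one carbon, which makes it a tetrazole. This ring is fused to the six-membered ring of the former pyridine, and N2 and C4 belong to both rings.

The zero of both barriers is the reactant at its lowest located minimum; each structure is the one optimised at B3LYP-D3(BJ)/def2-SVP, whatever the level of its energy; electronic energy and the gas phase apply to every barrier here; two barriers that lie 1.0 kcal/mol or less apart count as too close to call.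

At B3LYP/def2-SVP one finds a barrier of 21.9 kcal/mol for the 4-bromophenyl member and of 20.7 kcal/mol for the 3-furyl member; the gap is 1.2 kcal/mol, and the lower barrier is the 3-furyl member's.

At B3LYP-D3(BJ)/def2-SVP the barrier is 20.8 kcal/mol for the 4-bromophenyl member and 19.6 kcal/mol for the 3-furyl member; the gap is 1.2 kcal/mol, and the lower barrier is the 3-furyl member's.

Set against B3LYP/def2-SVP, B3LYP-D3(BJ)/def2-SVP moves the 4-bromophenyl member's barrier by -1.1 kcal/mol and the 3-furyl member's by -1.1 kcal/mol; the gap, the 3-furyl member's barrier less the 4-bromophenyl member's, stays at -1.2 kcal/mol: unchanged to the tenth.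

Across 442 counted pairs of 386 reactions in this class, 0.6 kcal/mol is the median size of a barrier's move and 0.1 kcal/mol that of a gap's; eight of ten gaps move by 0.1 kcal/mol or less; counted over the 89 pairs whose gap is called at B3LYP/def2-SVP: the same order at B3LYP-D3(BJ)/def2-SVP in 82, the other order in none, too close to call in 7; this pair is one of those counted.

Where a further pair of the class comes in, take the gap at B3LYP/def2-SVP as the estimate of the gap at B3LYP-D3(BJ)/def2-SVP, usually to within 0.1 kcal/mol; a single barrier is another matter: its median move, 0.6 kcal/mol, is at least twice the gap's, 0.1 kcal/mol; these numbers leave aside how near either level comes to the truth.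

For this pair the gap's move is 0.0 kcal/mol: within the 0.1 kcal/mol that covers eight cases of ten; the 3-furyl member has the lower barrier at B3LYP/def2-SVP and at B3LYP-D3(BJ)/def2-SVP alike: the order holds.

How often such an estimate holds was counted on some computed cases of the class; for further cases it may hold less often.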